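`C[C:9](C)=[N:4]/[C:8](N)=[CH:1]/C`

Four atoms, C1, C8, C9 and N4, make up the ring in which the bonds change at the saddle point, and the step as drawn is `C[C:9](C)=[N:4]/[C:8](N)=[CH:1]/C>>C[C:9]1(C)[N:4]2[C:8]1(N)[CH:1]2C`. The steps of one class all share one pattern of changing bonds between the same elements; in this step a carbon-carbon bond forms, a carbon-nitrogen bond forms, a carbon-carbon double bond becomes a single bond and a carbon-nitrogen double bond becomes a single bond; the members are steps that start from one molecule, taken from a public data set and computed anew. For the class it counts which bonds change and which of them share an atom, nothing else in the molecule; no member has more than 9 non-hydrogen atoms.

The reactant is one open-chain molecule. Its backbone runs from C9 through N4 and C8 to C1, with a double bond at each end of that run, C9 to N4 and C8 to C1, and a single bond in the middle. N4 carries nothing beyond these two neighbours. C9 bears two methyl groups, C8 bears an amino group, and C1 bears one methyl group and one hydrogen. C8-C9 forms between the carbon with the amino group and the carbon with the two methyl groups. C1-N4 forms between the carbon with the hydrogen and the backbone nitrogen. C8-C1 drops to a single bond, and C9-N4 drops to a single bond. The product holds two three-membered rings, each of one nitrogen and two carbons, and they share the edge between N4 and C8. N4 now bears three ring carbons, and C8 bears the amino group and three ring atoms.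

The two barriers told here count from the minimum at the reactant end of the path; in this class one molecule passes through the saddle point; all at B3LYP-D3(BJ)/def2-SVP in the gas phase, the geometries and harmonic frequencies too. A barrier with zero-point energy is the electronic barrier plus the change in the energy that vibrations retain at absolute zero. -1.5 kcal/mol: that is the correction of this step, whose barrier is 69.6 kcal/mol in electronic energy and 68.1 kcal/mol with zero-point energy. The class is counted over 77 steps: their median correction is -1.9 kcal/mol, and four in five of them fall between -2.8 kcal/mol and -0.5 kcal/mol; the step told here lies inside that range. An estimate for a further step of the class: its electronic barrier with 1.9 kcal/mol taken off, give or take 1.4 kcal/mol; at least four counted steps in five bear that out. For this step the median correction gives 67.7 kcal/mol, the computed barrier 68.1 kcal/mol: a gap of 0.4 kcal/mol, inside the margin.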